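`CCC(=O)[C@H:7]1[CH2:9][C:6](C(F)(F)F)=[N:2]1>>CCC(=O)/[CH:7]=[N:2]/[C:6](C(F)(F)F)=[CH2:9]`

`O=[N+]([O-])c1ccc([C@@H:7]2[CH2:9][C:6](C(F)(F)F)=[N:2]2)cc1>>O=[N+]([O-])c1ccc(/[CH:7]=[N:2]/[C:6](C(F)(F)F)=[CH2:9])cc1`

As drawn, from left to right, either reaction is a four-electron ring opening of a 1-azetine.

The propanoyl member and the 4-nitrophenyl member share one reacting core: a four-membered ring of C7, C9, C6 and N2, with a double bond between C6 and N2 and a trifluoromethyl group on C6. C9 is a methylene carbon joining C6 to C7, and C7 carries one hydrogen and closes the ring through its single bond to N2. Each reactant is a cyclic imine with a stereocentre at C7. In both reactions C9-C7 breaks, and no new connection appears between atoms that were apart. The remaining ring bonds change in order: N2-C7 rises to a double bond, C9-C6 rises to a double bond, and C6-N2 drops to a single bond. The one group that is changed sits on C7, an atom of the breaking bond. In the propanoyl member, drawn first, C7 bears the carbonyl carbon of a ketone whose other side is an ethyl chain. In the 4-nitrophenyl member, drawn second, C7 bears a benzene ring joined through one ring carbon, with a nitro group at the position opposite that carbon. Each product is an open chain: the methylene end C9, then C6 with its trifluoromethyl group, then N2, then C7 with its hydrogen and its varied group.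

A gap is called only where it is larger than 1.0 kcal/mol; for either member a barrier is the height above the reactant at its lowest located minimum; every barrier below is an electronic energy at B3LYP-D3(BJ)/def2-SVP; one set of geometries, from the gas phase, serves both media.

In the gas phase, the propanoyl member has a barrier of 31.7 kcal/mol and the 4-nitrophenyl member one of 26.8 kcal/mol; the 4-nitrophenyl member's is the lower by 4.9 kcal/mol.

In a conductor-like polarizable continuum model of toluene the calculation gives 31.6 kcal/mol for the propanoyl member and 27.0 kcal/mol for the 4-nitrophenyl member, a gap of 4.6 kcal/mol with the 4-nitrophenyl member as the lower.

Between the gas phase and the conductor-like model of toluene the two barriers move by -0.1 kcal/mol (the propanoyl member) and +0.2 kcal/mol (the 4-nitrophenyl member): the gap (the 4-nitrophenyl member's barrier less the propanoyl member's) goes from -4.9 kcal/mol to -4.6 kcal/mol and so moves by 0.3 kcal/mol.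

Across 399 counted pairs of 336 reactions in this class, 0.2 kcal/mol is the median size of a barrier's move and 0.2 kcal/mol that of a gap's; eight of ten gaps move by 0.5 kcal/mol or less; counted over the 266 pairs whose gap is called in the gas phase: the same order in the conductor-like model of toluene in 256, the other order in none, too close to call in 10; this pair is one of those counted.

Where a further pair of the class comes in, carry the gap over from the gas phase to the conductor-like model of toluene unchanged and allow 0.5 kcal/mol, which covers eight cases of ten; against a gap's 0.2 kcal/mol, a barrier's own median move is 0.2 kcal/mol: no more; these numbers are on the change of medium alone, not on how true the continuum model is.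

The gap of this pair moves by 0.3 kcal/mol, which lies within the 0.5 kcal/mol of eight in ten; the order of the two holds, with the 4-nitrophenyl member the lower in the gas phase as in the conductor-like model of toluene.

How often such an estimate holds was counted on some computed cases of the class; for further cases it may hold less often.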